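Fluoro member: `O=[C:6]([CH:9]=[N+:8]=[N-:3])[CH2:2]CF>>[N:3]#[N:8].O=[C:6]=[CH:9][CH2:2]CF`

Benzyl member: `O=[C:6]([CH:9]=[N+:8]=[N-:3])[CH2:2]CCc1ccccc1>>[N:3]#[N:8].O=[C:6]=[CH:9][CH2:2]CCc1ccccc1`

One class holds both reactions shown: taken from left to right as drawn, either one is a Wolff rearrangement.

Same in the fluoro member and the benzyl member: a ketone carbon, C6, carries its oxygen, a methylene carbon C2 and the diazo carbon C9, and C9 bears one hydrogen and the chain of N8 and N3, with a formal plus on N8 and a formal minus on N3. That is the left-hand side, one molecule each time. The right-hand side is two molecules: dinitrogen, made of N3 and N8, and a ketene in which C6 is doubly bonded to its oxygen and to C9. The bond changes are alike for the two members. C2-C9 is a new bond on the right-hand side. C2-C6 is lost. C9-N8 breaks. C6-C9 rises to a double bond. N8-N3, double on the left-hand side, is triple on the right-hand side. The one changed group sits on the unlabelled methylene bonded to C2: a fluorine in the fluoro member, a benzyl group in the benzyl member. C2 is an atom whose bonds change and that methylene is next to it, so the group stands further off, on each side of the reaction.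

At neither level is a structure relaxed again: reactants and products stand as optimised at B3LYP-D3(BJ)/def2-SVP; a reaction energy is, for both members, the difference between the separate, relaxed molecules of the two sides, left-hand side subtracted from right-hand side; the reaction energies compared are electronic ones, for the gas phase; reaction energies are ranked with their signs, the more negative being the lower, and not ranked at 1.0 kcal/mol or less apart.

The reaction energies at M06-2X/def2-TZVP are -32.2 kcal/mol (the fluoro member) and -30.7 kcal/mol (the benzyl member); the two differ by 1.5 kcal/mol, with the fluoro member the lower.

The fluoro member has a reaction energy of -33.5 kcal/mol at ωB97M-V/def2-TZVP, the benzyl member one of -32.0 kcal/mol; the two differ by 1.5 kcal/mol, with the fluoro member the lower.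

On paper, the benzyl member's reaction forwards and the fluoro member's backwards add up to an exchange, whose energy is the benzyl member's reaction energy less the fluoro member's.

On going from M06-2X/def2-TZVP to ωB97M-V/def2-TZVP the reaction energy of the fluoro member shifts by -1.3 kcal/mol, the one of the benzyl member by -1.3 kcal/mol; the difference is +1.5 kcal/mol both times: unchanged to the tenth.

Within the class (135 counted pairs from 108 reactions), the median shift of a reaction energy is 1.4 kcal/mol in size, the median change of a difference 0.1 kcal/mol; eight in ten differences change by 0.2 kcal/mol or less; ranking is possible at M06-2X/def2-TZVP for 76 pairs: at ωB97M-V/def2-TZVP the ranking comes out the same in 73, opposite in none, too close to call in 3; this pair is part of that count.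

If the pair is a new one of this class, the difference at ωB97M-V/def2-TZVP can be put equal to the one at M06-2X/def2-TZVP, a rule that is off by 0.2 kcal/mol or less eight times out of ten; of the 76 ranked pairs the ranking survives in 73; for a single reaction energy the median shift is 1.4 kcal/mol, two times the difference's 0.1 kcal/mol or more; whether either level is right in itself, these counts do not say.

The rule holds exactly here: the difference is the same to the tenth at both settings; the ranking is the same both times: the fluoro member lies lower at M06-2X/def2-TZVP and at ωB97M-V/def2-TZVP.

How often such an estimate holds was counted on some computed cases of the class; for further cases it may hold less often.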